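The bonds to make and break can be read from `C[C:2]#[N+:8][S-:4].FC(F)(F)[N:7]=[CH2:1]>>C[C:2]1=[N:8][S:4][CH2:1][N:7]1C(F)(F)F`. As drawn, from left to right, this step is a 1,3-dipolar cycloaddition of a nitrile sulfide to an imine. Two molecules stand on the left. The nitrile sulfide is a short chain: a methyl group sits on C2, C2 is triple-bonded to N8, and N8 is bonded to S4, with a formal plus charge on N8 and a formal minus charge on S4. The imine has a methylene end, C1, double-bonded to N7, and N7 carries a trifluoromethyl group. One neutral molecule stands on the right, and it contains a five-membered ring. Two bonds form: C2-N7 joins the carbon end of the nitrile sulfide to the imine nitrogen, and S4-C1 joins the sulfur end to the methylene carbon. No pair of bonded atoms comes apart. N7-C1 drops to a single bond. C2-N8 is drawn triple on the left and double on the right. On the product side, N7 has three single bonds, to C1, to C2 and to the trifluoromethyl carbon. C1 bears sulfur and nitrogen beside its two hydrogens, and S4 has single bonds to N8 and C1.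

A reaction energy is the difference between the separate, relaxed molecules of the two sides; electronic energies in the gas phase are used throughout; both levels are run on one set of geometries, from B3LYP-D3(BJ)/def2-SVP. For this step the calculation gives a reaction energy of -42.5 kcal/mol at B3LYP-D3(BJ)/def2-SVP and of -37.7 kcal/mol at B3LYP-D3(BJ)/def2-TZVP: the reaction energy shifts by +4.8 kcal/mol. Among the 69 steps counted for this class, the median shift is +5.1 kcal/mol and eight of ten fall between +3.6 kcal/mol and +6.6 kcal/mol; this step, one of those counted, lies inside that span. On a further step of the class, add 5.1 kcal/mol to its reaction energy at B3LYP-D3(BJ)/def2-SVP to estimate the one at B3LYP-D3(BJ)/def2-TZVP; the margin is 1.5 kcal/mol, as far as that span reaches from the median; the margin tells how well the one level can stand in for the other in this class, not how accurate either is. On this step: -42.5 kcal/mol plus 5.1 kcal/mol gives -37.4 kcal/mol; the value computed at B3LYP-D3(BJ)/def2-TZVP is -37.7 kcal/mol, a gap of 0.3 kcal/mol, inside the margin.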